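In `C/[N+:4]([O-:1])=[CH:2]/c1cccs1` the nitrogen N4 carries a methyl group and the formally negative oxygen O1, and C2, double-bonded to N4, carries a hydrogen and a thiophene ring. In `COB(OC)[C:3]#[CH:5]` the alkyne carbon C3 carries a dimethoxyboryl group, and the other alkyne carbon, C5, carries a hydrogen. Drawn in full, the step is `C/[N+:4]([O-:1])=[CH:2]/c1cccs1.COB(OC)[C:3]#[CH:5]>>COB(OC)[C:3]1=[CH:5][O:1][N:4](C)[C@@H:2]1c1cccs1`.

As drawn, from left to right, this step is a 1,3-dipolar cycloaddition of a nitrone to an alkyne.

Two bonds form, C2-C3 and O1-C5. C2-N4 drops to a single bond, and C3-C5, triple in the alkyne, stands as a double bond in the product. The product contains a five-membered ring with nitrogen and oxygen as neighbours.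

How high is the barrier of this step? What number does it take once zero-point energy, enthalpy, free energy, the treatment of low modes and the standard state enter, and what happens to it at other levels and in a solvent model?

A convention comes first: barriers are counted from the complex of the two partners; unless something else is named they are given in electronic energy, in the gas phase, at ωB97M-V/def2-TZVP//B3LYP-D3(BJ)/def2-SVP. The calculation assigns the saddle point a barrier of 20.5 kcal/mol in electronic energy above the complex of the two partners at ωB97M-V/def2-TZVP//B3LYP-D3(BJ)/def2-SVP in the gas phase.

The kinds of energy can now be taken in turn. Next in line comes a barrier of 20.7 kcal/mol in electronic energy with zero-point energy above the complex of the two partners at ωB97M-V/def2-TZVP//B3LYP-D3(BJ)/def2-SVP in the gas phase. Enthalpy yields a barrier of 19.8 kcal/mol in enthalpy above the complex of the two partners at ωB97M-V/def2-TZVP//B3LYP-D3(BJ)/def2-SVP in the gas phase. The harmonic free energy stands as a barrier of 22.4 kcal/mol in free energy (harmonic, 1 atm) above the complex of the two partners at ωB97M-V/def2-TZVP//B3LYP-D3(BJ)/def2-SVP in the gas phase.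

The treatment of low modes after Grimme gives each vibration an entropy between that of a harmonic oscillator and that of a free rotor, closer to the rotor the softer the vibration, while zero-point energy and enthalpy stay harmonic. This treatment yields a barrier of 21.8 kcal/mol in free energy (low modes after Grimme, 1 atm) above the complex of the two partners at ωB97M-V/def2-TZVP//B3LYP-D3(BJ)/def2-SVP in the gas phase.

The standard state is the last variable of this kind. The harmonic treatment then has a barrier of 22.4 kcal/mol in free energy (harmonic, 1 M) above the complex of the two partners at ωB97M-V/def2-TZVP//B3LYP-D3(BJ)/def2-SVP in the gas phase, and the treatment of low modes has a barrier of 21.8 kcal/mol in free energy (low modes after Grimme, 1 M) above the complex of the two partners at ωB97M-V/def2-TZVP//B3LYP-D3(BJ)/def2-SVP in the gas phase.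

The level of the geometries offers the same comparison. There, going from electronic energy to free energy (harmonic, 1 atm) at B3LYP-D3(BJ)/def2-SVP in the gas phase raises the barrier, counted from the complex of the two partners, by 1.9 kcal/mol. On the same footing, going from electronic energy to free energy (low modes after Grimme, 1 atm) at B3LYP-D3(BJ)/def2-SVP in the gas phase raises the barrier, counted from the complex of the two partners, by 1.3 kcal/mol.

The next question concerns the level of theory, with the structures held in place. On the geometries optimised at B3LYP-D3(BJ)/def2-SVP, the saddle point's and those of the minima on both sides, the barrier in electronic energy above the complex of the two partners in the gas phase comes to 19.1 kcal/mol at B3LYP-D3(BJ)/def2-SVP, 18.6 kcal/mol at M06-2X/6-31G(d), 21.9 kcal/mol at M06-2X/def2-TZVP, 22.4 kcal/mol at ωB97X-D/6-311+G(d,p) and 20.5 kcal/mol at ωB97M-V/def2-TZVP. Set against the geometry's own level, in electronic energy in the gas phase, the change from B3LYP-D3(BJ)/def2-SVP to M06-2X/6-31G(d)//B3LYP-D3(BJ)/def2-SVP moves the barrier, counted from the complex of the two partners, by 0.5 kcal/mol, which counts as about the same. For the larger of the two basis sets paired with the same functional, the comparison is this one step further on the list of levels. In electronic energy in the gas phase, the change from B3LYP-D3(BJ)/def2-SVP to M06-2X/def2-TZVP//B3LYP-D3(BJ)/def2-SVP raises the barrier, counted from the complex of the two partners, by 2.8 kcal/mol. The remaining comparison concerns the range-separated functional: in electronic energy in the gas phase, the change from B3LYP-D3(BJ)/def2-SVP to ωB97X-D/6-311+G(d,p)//B3LYP-D3(BJ)/def2-SVP raises the barrier, counted from the complex of the two partners, by 3.3 kcal/mol.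

Solvent models come last. Going from the gas phase to a conductor-like polarizable continuum model of acetonitrile at B3LYP-D3(BJ)/def2-SVP, in electronic energy, raises the barrier, counted from the complex of the two partners, by 1.9 kcal/mol. With a second model of the same solvent, going from the gas phase to the SMD (solvation model based on density) continuum model of acetonitrile at B3LYP-D3(BJ)/def2-SVP, in electronic energy, raises the barrier, counted from the complex of the two partners, by 1.5 kcal/mol. For the other solvent, going from the gas phase to the SMD (solvation model based on density) continuum model of toluene at B3LYP-D3(BJ)/def2-SVP, in electronic energy, moves the barrier, counted from the complex of the two partners, by 0.7 kcal/mol, which counts as about the same.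

What remains is where the step leads. The path shows a reaction energy of -28.4 kcal/mol in electronic energy between the minima at the two ends of the path at B3LYP-D3(BJ)/def2-SVP in the gas phase. The step has a reaction energy of -32.7 kcal/mol in electronic energy between the minima at the two ends of the path at ωB97M-V/def2-TZVP//B3LYP-D3(BJ)/def2-SVP in the gas phase.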